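Here is the step you will read: `[Pd+:2](<-[P:5](C(C)(C)C)(C(C)(C)C)C)(<-[OH:6][B-:1](O)(O)[c:3]1ccc(F)cc1)[c:4]1cn(c(nc1N)=O)-c1cccc(-c2ccccc2)c1>>[Pd:2](<-[OH:6][B:1](O)O)(<-[P:5](C(C)(C)C)(C(C)(C)C)C)([c:3]1ccc(F)cc1)[c:4]1cn(c(nc1N)=O)-c1cccc(-c2ccccc2)c1`. Begin at the fluorine, at the far end of the aryl ring, and walk across that ring to C3, the carbon bonded to B1. From B1 you pass to O6, one of its three hydroxyl oxygens, and O6 gives both its electrons to Pd2. The drawing puts the negative charge on boron and the positive charge on palladium. What does C3 do to the metal? At the start C3 is bound to B1 and already reaches the fourth site on Pd2. What else sits on the metal? Pd2 carries di-tert-butylmethylphosphine through P5. C4 of a pyrimidinone ring is bonded there as well, and that ring bears an amino group and, on nitrogen, a biphenyl group. What kind of step is this? The step is the transmetalation of an aryl boronate to palladium. Every number below comes from a single source. A neural network potential named OrbMol v2 gave the coordinates and energies.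

A forecaster saw this drawing alone and pictured a cationic square-plane palladium with a weakly held neutral hydroxyl link, facing an electron-rich boronate whose aryl carbon already leaned onto the metal, and judged that little reorganization was needed. The aryl group was imagined sliding from boron to palladium through a tight saddle point, with boron flattening toward boric acid and O6 staying on the metal as a dative ligand. The fluoroaryl ring was thought to stay roughly perpendicular to the coordination plane, feeding its ipso pi density into the empty metal orbital. The para fluorine was taken to trim the aryl group's nucleophilicity a little, while the anionic boronate still drove the step strongly. The tert-butyl groups were credited with only modest strain, although the phosphine opposite C3 was thought to slow the last tightening of the new bond. With charge separation collapsing along the way in the gas phase, the forecaster settled on a modest barrier and a saddle point somewhat early to central.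

What did the calculation find? The bond Pd2-C3 is completed, and C3-B1 is lost. At the transition state C3 stands opposite P5, and O6 opposite C4. At the saddle point Pd2-C3 is 2.14 Å; it is 2.33 Å in the form it leaves and 2.03 Å in the form it reaches. How did the forecaster place that bond? On the forming bond at the saddle point the forecaster gave 2.20 Å, which is 0.06 Å too long. C3-B1 moves from 1.66 Å in the form it leaves to 2.03 Å in the transition state. And the forecast here? The guess of 1.90 Å for the breaking bond at the transition state turned out 0.13 Å too short. The total of the angles between the oxygens at B1 goes from 329° in the form it leaves to 344° at the saddle and to 360° in the form it reaches. B1-O6 is 1.54 Å in the form it leaves, 1.47 Å at the saddle and 1.40 Å in the form it reaches. In the form it leaves Pd2-O6 is 2.15 Å, at the transition state 2.18 Å. Pd2-P5 measures 2.33 Å in the transition structure, against 2.27 Å in the form it leaves and 2.41 Å in the form it reaches. The potential imitates ωB97M-V with def2-TZVPD.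

Now for the climb itself. The scale is gas-phase electronic energy, from the starting form, if nothing else is said. The path crosses a saddle point 11.4 kcal/mol above the start in electronic energy. The path was followed from one starting conformer. With thermal terms added, you read a free energy barrier of 10.2 kcal/mol at 298 K (Grimme's treatment of low modes). How did the forecast fare? The guess of 10.0 kcal/mol for the barrier in electronic energy turned out 1.4 kcal/mol too low. And the end of the step? The end minus the start comes to 0.1 kcal/mol in electronic energy, and the two count as level. In free energy at 298 K, end minus start is -1.4 kcal/mol. Keep a last limit in mind. The remaining steps of the cycle were left out.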